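Groups around the reacting atoms come first, in `Cc1ccc(C(=O)N/N=C/c2ccc([N+](=O)[O-])s2)[c:3]c1OC[CH:2]=[CH2:7]>>Cc1ccc(C(=O)N/N=C/c2ccc([N+](=O)[O-])s2)[c:3]2c1OC[CH:2][CH2:7]2`. In the reactant, C3 is the ring carbon that carries the unpaired electron. One ring neighbour of C3 bears the allyloxy oxygen, and the other bears the carbonyl of the acyl hydrazone chain. The methyl group sits on the next ring carbon beyond the oxygen-bearing one. From that oxygen the allyl group runs through a methylene to C2, which is double-bonded to the terminal carbon C7. C7-C3 forms and C7-C2 drops to a single bond, which leaves the unpaired electron on C2 in the product.

This is a six-membered ring closure by an aryl radical onto an allyl group.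

The forecaster reasoned that the aryl sigma radical would be very reactive. It expected a strongly exothermic closure, with a carbon-carbon sigma bond gained at the cost of an alkene pi bond. An early transition state should go with that, and the forming bond should be long there. The tether should shorten that bond slightly compared with an intermolecular case. The three-atom link through oxygen would have to twist to bring C7 to C3, and that twist should add to the intrinsic barrier of aryl radical addition. Freezing the rotations of the allyl chain should cost a further entropy penalty in free energy.

Bond lengths now. The calculation finds C7-C2 measuring 1.32 Å at the start of the path. It has C7-C3 of length 2.33 Å in the transition state and C7-C2 at 1.35 Å at the saddle. The guess of 2.29 Å for C7-C3 lay 0.04 Å too short. The computed structure shows C7-C3 measuring 1.51 Å in the path's last minimum and C7-C2 at 1.48 Å at the path's product end.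

How high is the climb? Barriers count from the reactant-side minimum, in gas-phase free energy (low modes treated after Grimme, 298 K, 1 atm). OrbMol v2 (a neural network potential) gave both geometries and energies. For this closure the computation finds a barrier that comes to 4.8 kcal/mol. The blind guess of 8.5 kcal/mol for the barrier proved 3.7 kcal/mol too high. The step closes with a reaction energy that comes to -37.4 kcal/mol between the minima at either end. The barrier is that of one starting conformer. The potential was built to copy ωB97M-V in def2-TZVPD.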